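Question: for the transfer of a methyl group from a sulfonium cation to fluoride, `[F-:7].CC(C)[S@+:4](C)[CH3:9]>>[F:7][CH3:9].CC(C)[S:4]C`, what did a forecast made from the structures alone say about the barrier, the two changing bonds and the look of the transition state, and what does the calculation give on each item?

The forecaster could see the drawn structures of both sides, the list of bonds that change, the level and the medium. It could see no energy, no optimised length, no charge and no bond order. What the drawing shows is quickly told. A fluoride anion meets a cation whose sulfur S4 carries an isopropyl group and two methyl groups, one of them C9. The bond F7-C9 forms and the bond C9-S4 breaks. On the product side stand fluoromethane `CF` and the neutral sulfide `CSC(C)C`, so an anion and a cation become two uncharged molecules.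

The forecaster pictured an attack of the fluoride on the methyl carbon from the side opposite to sulfur, with both bonds expected to change in one motion. The forecaster reasoned that the isopropyl and methyl groups sit on sulfur and not on the reacting carbon, so they should not stand in the way of the approach. The forecaster thought that the free fluoride ion would be stabilised by the polar medium, so a real barrier was expected, and that the attraction between anion and cation should keep that barrier down. The forecaster argued that the cancelling of two charges should make the step strongly exothermic. The forecaster concluded that the transition state should therefore come early. The bond to sulfur was expected to be only moderately stretched there, and the bond to fluorine was expected to be still well beyond its final length.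

Now the calculation, item by item. For naming the molecules, partner A is `[F-:7]`, which bears F7, and partner B is `CC(C)[S+:4](C)[CH3:9]`, which bears S4 and C9. As to the course of the reaction, the path has a single stage, and the saddle point has a single imaginary frequency of 538i cm-1.

The geometry comes next. The forming bond ends as an F7-C9 distance of 1.41 Å at the product end of the path. On the way there the optimised saddle point shows an F7-C9 distance of 1.94 Å at the transition state. On this length, the forecast of 2.05 Å for F7-C9 came out 0.11 Å too long, which counts as a hit. The breaking bond starts as a C9-S4 distance of 1.81 Å at the reactant end of the path. The same saddle point has a C9-S4 distance of 2.29 Å at the transition state. The forecast of 2.15 Å for C9-S4 came out 0.14 Å too short, which counts as a hit.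

How far have the two bonds come in terms of electrons? A word on definitions is needed here: the charges are IAO charges and the bond orders are of Wiberg's kind, in the IAO basis, at B3LYP-D3(BJ)/ma-def2-SVP (with p functions on hydrogen). The computed structure holds F7-C9 with a bond order of 0.34 at the transition state and C9-S4 with a bond order of 0.54. Expressed as progress, F7-C9 stands at 38% of its change in bond order, and C9-S4 stands at 47% of its change in bond order. For the pair, the two forming and breaking bonds have made 42% of their change in bond order on average. The analysis also yields a synchronicity of 0.90 at the transition state. Regarding the position of the saddle point along the path, the blind forecast that the transition state would be early does not hold: this is a central transition state.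

The charges tell where the electrons go. The fluorine begins as F7 with a charge of -0.90 e at the reactant end of the path and is found as F7 with a charge of -0.74 e at the transition state. The sulfur begins as S4 with a charge of 0.69 e at the reactant end of the path and is found as S4 with a charge of 0.32 e at the transition state. Counted over whole molecules, partner A has given up 0.26 e of charge at the transition state.

The energies come last, and their convention must be fixed beforehand: unless something else is named, an energy here is an electronic energy at ωB97M-V/def2-TZVP on geometries from B3LYP-D3(BJ)/ma-def2-SVP (with p functions on hydrogen) in a conductor-like polarizable continuum model of acetonitrile, and a barrier is counted from the separated molecules; the geometries were optimised in that medium too. Between the two sides the calculation finds a reaction energy in electronic energy between the separate, relaxed molecules of the two sides at ωB97M-V/def2-TZVP//B3LYP-D3(BJ)/ma-def2-SVP (with p functions on hydrogen) in a conductor-like polarizable continuum model of acetonitrile that comes to -18.8 kcal/mol. The cost of reaching the saddle point geometry can be split between the molecules, and the electronic distortion energy of partner A at B3LYP-D3(BJ)/ma-def2-SVP (with p functions on hydrogen) in a conductor-like polarizable continuum model of acetonitrile, 0.0 kcal/mol, is smaller than that of partner B, 25.8 kcal/mol. Set against this cost is an electronic interaction energy of -11.0 kcal/mol between the two distorted partners at the transition state at B3LYP-D3(BJ)/ma-def2-SVP (with p functions on hydrogen) in a conductor-like polarizable continuum model of acetonitrile. With the method of the geometries the saddle point lies at a 14.9 kcal/mol barrier in electronic energy above the separated molecules at B3LYP-D3(BJ)/ma-def2-SVP (with p functions on hydrogen) in a conductor-like polarizable continuum model of acetonitrile. The refined energy is an 11.5 kcal/mol barrier in electronic energy above the separated molecules at ωB97M-V/def2-TZVP//B3LYP-D3(BJ)/ma-def2-SVP (with p functions on hydrogen) in a conductor-like polarizable continuum model of acetonitrile. For this height, the blind forecast of 10.0 kcal/mol for the barrier in electronic energy above the separated molecules at ωB97M-V/def2-TZVP//B3LYP-D3(BJ)/ma-def2-SVP (with p functions on hydrogen) in a conductor-like polarizable continuum model of acetonitrile came out 1.5 kcal/mol too low, which counts as a hit.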